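In the reactant `C[C-:5]([CH:2]=[CH2:8])[N+:6](C)=[CH2:7]`, C5 bears the formal negative charge and carries a methyl group and a vinyl group, whose terminal carbon is the methylene carbon C8. The neighbouring N6 bears the formal positive charge, a methyl group and a double bond to the methylene carbon C7. The product `C[C:5]1=[CH:2][CH2:8][CH2:7][N:6]1C` is a neutral five-membered ring holding one nitrogen atom and one carbon-carbon double bond. The step drawn here, read from left to right, is a 1,5-electrocyclisation of a C-vinyl azomethine ylide. The one new bond is C7-C8, joining the two methylene ends of the reactant. No connection between two atoms is gone on the product side; the remaining changes are changes of bond order. N6-C7 drops to a single bond, and C2-C8 drops to a single bond. C5-C2 rises to a double bond, and this is the double bond of the ring. The formal charges on C5 and N6 are absent from the product. The methyl group on C5 now stands on a doubly bonded ring carbon, and the methyl group on N6 stands on the ring nitrogen. Energies, geometries and harmonic frequencies alike come from B3LYP-D3(BJ)/def2-SVP, gas phase; in this class one molecule becomes another; each reaction energy is the difference between the reactant and the product, each at its lowest located minimum: what the product side has, less what the reactant side has. In electronic energy the reaction energy is -38.2 kcal/mol, with zero-point energy -36.2 kcal/mol: this step's correction comes to +2.0 kcal/mol. Every vibration keeps some energy even at absolute zero, its zero-point energy; the number of molecules stays the same, so no free motion is traded for vibration: the correction comes from vibrations that have grown stiffer or softer. Leaving the class aside and counting all 14,077 computed steps in which one molecule becomes another, none larger than 26 non-hydrogen atoms, the middle one of the corrections is 0.0 kcal/mol; four in five stay between -0.9 kcal/mol and +1.8 kcal/mol; for a step whose class is not counted, that gives: the electronic reaction energy as it stands, margin 1.8 kcal/mol. In this one class 124 steps are counted: median correction +2.1 kcal/mol, four fifths of them between +1.8 kcal/mol and +2.5 kcal/mol; the step told here stands inside that range. The class's rule gives a further step's reaction energy with zero-point energy as its electronic reaction energy plus 2.1 kcal/mol, give or take 0.4 kcal/mol, that range's farthest reach from its median; such a margin covers the correction alone and says nothing of how accurate either reaction energy is. On this step the coarser rule adds nothing: -38.2 kcal/mol against -36.2 kcal/mol computed, 2.0 kcal/mol apart, outside the coarser rule's margin of 1.8 kcal/mol. By the class's median, -38.2 kcal/mol plus 2.1 kcal/mol, the estimate for this step is -36.1 kcal/mol: a gap of 0.1 kcal/mol to the computed -36.2 kcal/mol, inside the class's margin of 0.4 kcal/mol; on this step the class's rule is the closer of the two.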